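A: Take `C[C@H:6]1[CH:7]=[C:5](Cl)[CH2:9][O:2][C:1]1=O` as drawn. The drawn ring has six members. C6 carries a methyl group and one hydrogen, and it is joined to the carbonyl carbon C1. C7 is the next ring atom on the other side of C6 and holds one hydrogen. C5 carries the chlorine and is double-bonded to C7. C9 is a methylene group between C5 and the ring oxygen O2, and O2 closes the ring onto C1.

B: So both substituents sit on reacting atoms, the methyl on C6 and the chlorine on C5. Which bonds have to change?

A: C6-C1 breaks and C9-O2 breaks, and carbon dioxide leaves with C1 and O2. O2-C1 rises to a double bond. C6-C7 rises to a double bond, C5-C9 rises to a double bond, and C7-C5 drops to a single bond.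

B: Is there a fork in those bonds?

A: The list of bonds is the same for both paths. They go by the alkene that C6-C7 becomes. The Z-alkene path is `C[C@H:6]1[CH:7]=[C:5](Cl)[CH2:9][O:2][C:1]1=O>>C/[CH:6]=[CH:7]\[C:5](Cl)=[CH2:9].O=[C:1]=[O:2]`. The E-alkene path is `C[C@H:6]1[CH:7]=[C:5](Cl)[CH2:9][O:2][C:1]1=O>>C/[CH:6]=[CH:7]/[C:5](Cl)=[CH2:9].O=[C:1]=[O:2]`.

B: What would one expect from the structures alone?

A: The forecaster pictured a cyclic, boat-like transition state. It reasoned that the departing carbon dioxide would hold the four diene carbons in an s-cis arrangement. The forecaster expected that the methyl on C6 would lie outside that framework on the E-alkene path and would meet only the hydrogen on C7. It thought that the same methyl would turn inward toward C5 and C9 on the Z-alkene path. The forecaster argued that this inward position would carry a penalty on that path alone. It assumed that breaking the two ring bonds would demand the same on both paths. The forecaster expected that the E-alkene path would have the lower barrier, with the inward methyl setting the gap.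

B: Then the barriers. What follows is electronic energy at ωB97M-V/def2-TZVP on geometries from B3LYP-D3(BJ)/def2-SVP in the gas phase wherever nothing else is named, with each barrier counted from the reactant at its lowest located minimum.

A: The blind forecast that the E-alkene path would have the lower barrier holds: the barrier in electronic energy above the reactant at its lowest located minimum at ωB97M-V/def2-TZVP//B3LYP-D3(BJ)/def2-SVP in the gas phase on the Z-alkene path, 53.1 kcal/mol, is higher than that on the E-alkene path, 46.4 kcal/mol.

B: And the size of the gap?

A: The blind forecast of 4.0 kcal/mol for the gap by which the E-alkene path would lie below the other, both barriers taken in electronic energy above the reactant at its lowest located minimum at ωB97M-V/def2-TZVP//B3LYP-D3(BJ)/def2-SVP in the gas phase, came out 2.7 kcal/mol too small. In the calculation, the E-alkene path is favoured over the Z-alkene path, of the paths computed, and the barrier in electronic energy above the reactant at its lowest located minimum at ωB97M-V/def2-TZVP//B3LYP-D3(BJ)/def2-SVP in the gas phase of the Z-alkene path lies 6.7 kcal/mol above that of the E-alkene path.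

B: What do the two saddle points look like?

A: For these structures, bond orders are Wiberg bond orders in the IAO basis, at B3LYP-D3(BJ)/def2-SVP. The optimised geometry has 1.83 Å for C6-C1 and 2.10 Å for C9-O2 at the E-alkene transition state. Beside it stand 1.80 Å for C6-C1 and 2.15 Å for C9-O2 at the Z-alkene transition state.

B: Set the carbon-oxygen bond of the two side by side.

A: C9-O2 at the E-alkene transition state, 2.10 Å, is shorter than that bond at the Z-alkene transition state, 2.15 Å.

B: Within each structure, how do the two breaking bonds compare?

A: C9-O2 is further along than C6-C1 at the E-alkene transition state, and C9-O2 is further along than C6-C1 at the Z-alkene transition state. The transition state is central in both paths. The two paths are about the same in the share of its change in bond order that C6-C1 has made and the share of its change in bond order that C9-O2 has made, all at the transition state.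

B: What about the two sides of each reaction, with the products fully apart?

A: The reaction energy in electronic energy between the separate, relaxed molecules of the two sides at ωB97M-V/def2-TZVP//B3LYP-D3(BJ)/def2-SVP in the gas phase on the Z-alkene path, 3.1 kcal/mol, is higher than that on the E-alkene path, -1.8 kcal/mol.

B: And the barriers at the level of the geometries?

A: The barrier in electronic energy above the reactant at its lowest located minimum at B3LYP-D3(BJ)/def2-SVP in the gas phase on the Z-alkene path, 47.2 kcal/mol, is higher than that on the E-alkene path, 41.0 kcal/mol.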